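The reactant `C=[C:3]([OH:1])/[N:2]=[N:4]/C` carries a hydroxyl group on C3. C3 also bears a terminal methylene group through a double bond, and it is singly bonded to N2. N2 is doubly bonded to N4, and N4 carries a methyl group. In the product `C=[C:3]=[N:2][N:4](C)[OH:1]` the hydroxyl oxygen O1 sits on N4, next to that methyl group, and C3 stands in the middle of a cumulated chain of carbon, carbon and nitrogen.

Which bonds have to change? O1-N4 forms and C3-O1 breaks. N2-N4 drops to a single bond, and C3-N2 rises to a double bond. The reacting atoms C3, N2, N4 and O1 form a ring of four atoms at the transition state. The labelled reaction is `C=[C:3](/[N:2]=[N:4]/C)[OH:1]>>C=[C:3]=[N:2][N:4](C)[OH:1]`.

What would one expect from the structures alone? The forecaster saw no plausible intermediate and expected a single event through the four-membered arrangement. It reasoned that an oxygen bridging across three atoms would have poor orbital overlap and would be a poor migrating group. The forecaster judged that the product should lie above the reactant in energy, so it expected a very high barrier. From the same energy argument it expected a late transition state. The forecaster thought that the stretching of C3-O1 would drive the geometry toward the bridged shape, so it expected the breaking to precede the forming of O1-N4.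

Now the path itself, from the reactant end. Two conventions are needed: barriers are counted from the minimum at the reactant end of the path; unless something else is named they are given in electronic energy, in the gas phase, at B3LYP-D3(BJ)/def2-SVP. In addition, charges are IAO charges and bond orders are Wiberg bond orders in the IAO basis.

How does the path run as a whole? The blind forecast that the path would run in one stage holds: the path runs in one stage.

Where do the oxygen's two contacts stand in the middle of the stretch? The thing to look at is O1 between its old partner C3 and its new partner N4: at 52% of the stretch of the path in which the bonds change the electronic energy at B3LYP-D3(BJ)/def2-SVP in the gas phase is 85.3 kcal/mol above the minimum at the reactant end of the path, with O1-N4 at 1.83 Å (bond order 0.48), C3-O1 at 1.69 Å (0.68).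

Where is the top? In the calculation the transition state lies at 61% of the stretch of the path in which the bonds change. On its position, the blind forecast that the transition state would be late does not hold: judged by how far the bond changes have come, the transition state is central.

How high is that top? The climb along this path ends in a barrier in electronic energy above the minimum at the reactant end of the path at B3LYP-D3(BJ)/def2-SVP in the gas phase that comes to 87.8 kcal/mol. A single-point energy on the same geometries yields a barrier in electronic energy above the minimum at the reactant end of the path at ωB97M-V/def2-TZVP//B3LYP-D3(BJ)/def2-SVP in the gas phase that comes to 89.2 kcal/mol. As to the height, the blind forecast of 58.0 kcal/mol for the barrier in electronic energy above the minimum at the reactant end of the path at B3LYP-D3(BJ)/def2-SVP in the gas phase was 29.8 kcal/mol too low.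

What does the molecule look like beyond the top? Again the two distances from O1 are what to watch: at 77% of the stretch of the path in which the bonds change the electronic energy at B3LYP-D3(BJ)/def2-SVP in the gas phase is 80.0 kcal/mol above the minimum at the reactant end of the path, with O1-N4 at 1.67 Å (bond order 0.82), C3-O1 at 1.90 Å (0.27).

Do the two bonds to O1 change one after the other? For the new bond, O1-N4 is half changed at 53% of the stretch of the path in which the bonds change. For the old one, C3-O1 is half changed at 60% of that stretch. Concerning the sequence: the blind forecast that C3-O1 would change before O1-N4 along the path has the numbers leaning against it: they put O1-N4 ahead, though not by enough on every measure for a firm call.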